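`C=C/[CH:7]=[C:9](CC)\[CH:2]=[CH:4]/[CH3:5]>>C=C[CH2:7]/[C:9](CC)=[CH:2]\[CH:4]=[CH2:5]`

`C=C/[CH:7]=[C:9](OC(C)C)\[CH:2]=[CH:4]/[CH3:5]>>C=C[CH2:7]/[C:9](OC(C)C)=[CH:2]\[CH:4]=[CH2:5]`

As drawn, from left to right, either reaction is a [1,5]-sigmatropic hydrogen shift.

What stays the same in the ethyl member and the isopropoxy member is an open chain of seven carbon atoms with three conjugated double bonds: a vinyl unit on C7, the double bond C9-C7 and the double bond C4-C2, with a methyl group at C5 that carries H5. In both reactions, the H5-C5 bond breaks and the H5-C7 bond forms, which carries the hydrogen from one end of the stretch C5, C4, C2, C9, C7 to the other. Along that stretch, C5-C4 rises to a double bond, C2-C9 rises to a double bond, C4-C2 drops to a single bond and C9-C7 drops to a single bond. The one change between the members is the group on C9: an ethyl group, bonded through carbon, in the ethyl member, and an isopropoxy group, bonded through oxygen, in the isopropoxy member. C9 forms no bond to H5 and stands directly next to C7, the atom that receives H5, and three bonds from C5, the atom that gives it up. Each product keeps its group on C9 and has a methylene at C7 bearing the vinyl unit, with conjugated double bonds at C2-C9 and C5-C4.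

The energies in both media rest on the geometries optimised in the gas phase; gaps of 1.0 kcal/mol or less are left uncalled; either member's barrier starts from the reactant at its lowest located minimum; the kind of energy and the level stay the same throughout: electronic energy, at B3LYP-D3(BJ)/def2-SVP.

In the gas phase, the ethyl member has a barrier of 37.6 kcal/mol and the isopropoxy member one of 39.1 kcal/mol; the ethyl member's is the lower by 1.5 kcal/mol.

In a conductor-like polarizable continuum model of acetonitrile one finds a barrier of 37.9 kcal/mol for the ethyl member and of 39.4 kcal/mol for the isopropoxy member: the ethyl member has the lower barrier, by 1.5 kcal/mol.

Set against the gas phase, the conductor-like model of acetonitrile moves the ethyl member's barrier by +0.3 kcal/mol and the isopropoxy member's by +0.3 kcal/mol: taken as the isopropoxy member's barrier less the ethyl member's, the gap is +1.5 kcal/mol before the change and after, the same to the tenth.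

For the 155 pairs counted in this class, which 114 reactions make up, the sizes of the moves have these medians: 0.4 kcal/mol for a barrier, 0.2 kcal/mol for a gap; for eight of ten gaps the move is 0.6 kcal/mol or less; among the 61 pairs with a called gap in the gas phase the order is the same in the conductor-like model of acetonitrile for 56, the other way round for none and too close to call for 5; the count takes in this pair too.

For a further pair of this class, the gap in the conductor-like model of acetonitrile is estimated as the gap in the gas phase, plus or minus 0.6 kcal/mol in eight cases of ten; against a gap's 0.2 kcal/mol, a barrier's own median move is 0.4 kcal/mol: twice as much or more; these numbers leave aside how near the continuum model comes to the truth.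

Here the gap moves by 0.0 kcal/mol, which is within the allowance of 0.6 kcal/mol; the ethyl member has the lower barrier in the gas phase and in the conductor-like model of acetonitrile alike: the order holds.

How often such an estimate holds was counted on some computed cases of the class; for further cases it may hold less often.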